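The bonds to make and to break can be read straight off the drawing: `C/[N+:9]([CH2-:5])=[CH:2]/C#N.CN(C)[CH:8]=[CH2:4]>>CN(C)[C@@H:8]1[CH2:5][N:9](C)[C@H:2](C#N)[CH2:4]1`. As drawn, from left to right, this step is a 1,3-dipolar cycloaddition of an azomethine ylide to an alkene. Two bonds have to be made, C2-C4 and C5-C8. Nothing has to be broken outright: C4-C8 drops to a single bond and still links its two carbons, and C2-N9 likewise drops to a single bond. On the left stands the ylide, an open chain of three reacting atoms, C5, N9 and C2. N9 sits in the middle of that chain with a formal plus charge and carries a methyl group. C5 is a methylene end with a formal minus charge, singly bonded to N9 as drawn. C2 is joined to N9 by a double bond, with its geometry fixed in the drawing, and carries one hydrogen and the cyano group. The cyano group itself takes no part in the bond changes. The partner is a two-carbon alkene: C8 carries one hydrogen and a dimethylamino group, and C4 is a bare methylene end. The labels give the pairing: C4, the methylene end of the alkene, joins C2, the carbon with the cyano group, and C8, the carbon with the dimethylamino group, joins C5, the methylene end of the ylide. The transition state of this step has the exo shape. New in the product is a saturated five-membered ring of four carbons and one nitrogen, with no formal charges left; C2 and C8 are now defined stereocentres bearing the cyano and dimethylamino groups, and N9 is a neutral ring nitrogen bearing its methyl group. On geometries from B3LYP-D3(BJ)/def2-SVP throughout: electronic energies in the gas phase, with barriers from the separated molecules. This step's barrier reads 8.5 kcal/mol at M06-2X/def2-TZVP and 8.3 kcal/mol at ωB97M-V/def2-TZVP, a move by -0.2 kcal/mol. Its class, 61 steps computed alike, has a median of -0.3 kcal/mol for that change, with eight of ten from -0.7 kcal/mol to 0.0 kcal/mol: this step lies inside that span. A small median move, -0.3 kcal/mol: what counts on a next step of this class computed alike is the allowance, 0.4 kcal/mol around the barrier at M06-2X/def2-TZVP with the median added: it held in eight of ten or more of these steps. This step's own sum, 8.2 kcal/mol, misses its barrier at ωB97M-V/def2-TZVP by 0.1 kcal/mol: within the allowance; with nothing added the two barriers lie 0.2 kcal/mol apart; this step is one of the 61 steps counted.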